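In the reactant `c1cncc([C@@H:6]([CH:7]=[CH2:8])[O:5][C:9]#[N:4])c1` the carbon C6 carries three groups: a pyridyl ring, the vinyl group made of C7 and C8, and the cyanate oxygen O5. Behind O5 stand the carbon C9 and the terminal nitrogen N4. C8 is an unsubstituted methylene end. In the product `c1cncc(/[CH:6]=[CH:7]/[CH2:8][N:4]=[C:9]=[O:5])c1` the nitrogen sits on C8, and the alkene lies next to the pyridyl ring.

Which bonds must change? N4-C8 forms and O5-C6 breaks. C6-C7 rises to a double bond, and C7-C8 drops to a single bond. Within the three-atom unit the cyanate group turns into an isocyanate group: N4-C9 drops from a triple to a double bond, and O5-C9 rises to a double bond. The reacting atoms N4, O5, C6, C7, C8 and C9 form a ring of six atoms at the transition state.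

What would one expect from the structures alone? The forecaster pictured the three-atom unit bridging the allyl part in a single cyclic transition state, so it expected one stage with no intermediate. The forecaster reasoned that the pyridyl ring on C6 would support the partial cleavage at that carbon. It thought that C8 would get no such help and that N4 would be a weak nucleophile until the cyanate had loosened. The breaking bond was therefore expected to change ahead of the forming one. The forecaster judged the product to be considerably more stable than the reactant, so it expected a transition state close to the reactant side. For the barrier it argued that shifts of this type should be among the easiest sigmatropic rearrangements, and that the aryl group and the weak bond at oxygen should help.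

Two conventions come before the path is followed. For the energies, barriers are counted from the minimum at the reactant end of the path; unless something else is named they are given in electronic energy, in the gas phase, at B3LYP-D3(BJ)/def2-SVP. For the bonds, charges are IAO charges and bond orders are Wiberg bond orders in the IAO basis.

Where do the two ends of the ring stand near the top of the profile? In the calculation, 25% into the stretch of the path in which the bonds change, the electronic energy at B3LYP-D3(BJ)/def2-SVP in the gas phase stands at 9.4 kcal/mol above the minimum at the reactant end of the path; N4-C8 is 2.71 Å long (bond order 0.09), O5-C6 is 1.93 Å long (0.42).

How high is the climb? The path passes over a 9.4 kcal/mol barrier in electronic energy above the minimum at the reactant end of the path at B3LYP-D3(BJ)/def2-SVP in the gas phase. A single-point energy on the same geometries yields a 14.8 kcal/mol barrier in electronic energy above the minimum at the reactant end of the path at ωB97M-V/def2-TZVP//B3LYP-D3(BJ)/def2-SVP in the gas phase. On the height, the blind forecast of 18.0 kcal/mol for the barrier in electronic energy above the minimum at the reactant end of the path at B3LYP-D3(BJ)/def2-SVP in the gas phase lies 8.6 kcal/mol over the calculated value.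

Where on the path is the saddle point? The transition state lies at 29% of the stretch of the path in which the bonds change. The blind forecast that the transition state would be early holds: judged by how far the bond changes have come, the transition state is early.

The next thing to look at is the nitrogen end, beyond the top. There, 75% into the stretch of the path in which the bonds change, the electronic energy at B3LYP-D3(BJ)/def2-SVP in the gas phase stands at 4.1 kcal/mol below the minimum at the reactant end of the path; N4-C8 is 1.89 Å long (bond order 0.60), O5-C6 is 2.49 Å long (0.05).

Do the two bonds change one after the other? O5-C6 is half changed at 25% of the stretch of the path in which the bonds change, and N4-C8 is half changed at 68% of that stretch. Now the sequence: the blind forecast that O5-C6 would change before N4-C8 along the path holds: along the path O5-C6 changes before N4-C8.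

There remains the number of stages. The forecast that the path would run in one stage holds: the path runs in one stage.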